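`CO[C:3](=[CH2:7])[N-:4][N+:2]#[C:5]c1ccccc1>>CO[C:3]1=[N:4][N:2]=[C:5](c2ccccc2)[CH2:7]1`

`FC(F)[C:3](=[CH2:7])[N-:4][N+:2]#[C:5]c1ccccc1>>FC(F)[C:3]1=[N:4][N:2]=[C:5](c2ccccc2)[CH2:7]1`

Read from left to right, both reactions drawn here are of one class: each is a 1,5-electrocyclisation of an N-vinyl nitrile imine.

The methoxy member and the difluoromethyl member differ in one place: the group on C3, a methoxy group bound through oxygen in one and a difluoromethyl group bound through carbon in the other. Everything else is common to both. Each reactant is an open chain. A phenyl group stands on C5, C5 is triply bonded to N2, and N2 carries the formal positive charge and is bonded to N4. N4 carries the formal negative charge and is bonded to C3, and C3 is doubly bonded to the methylene carbon C7. In both reactions C5-C7 forms and closes the chain into a ring. C3-C7 drops to a single bond and N4-C3 rises to a double bond, while C5-N2, drawn triple in the reactant, is drawn double in the product. No atom parts from a neighbour. C3 itself gains no neighbour and loses none; it stands next to C7, one end of the new bond, and two of its own bonds change order. Each product is a neutral five-membered ring of C3, N4, N2, C5 and C7, with the two nitrogen atoms adjacent, the phenyl group on C5 and the varied group on C3.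

The kind of energy and the medium stay the same throughout: electronic energy, in the gas phase; two barriers that lie 1.0 kcal/mol or less apart count as too close to call; both members' barriers are counted from the reactant at its lowest located minimum; each structure is the one optimised at B3LYP-D3(BJ)/def2-SVP, whatever the level of its energy.

At M06-2X/def2-TZVP the barrier is 15.5 kcal/mol for the methoxy member and 18.9 kcal/mol for the difluoromethyl member; the methoxy member's is the lower by 3.4 kcal/mol.

The barriers at ωB97M-V/def2-TZVP are 10.8 kcal/mol for the methoxy member and 13.9 kcal/mol for the difluoromethyl member; the methoxy member's is the lower by 3.1 kcal/mol.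

Going from M06-2X/def2-TZVP to ωB97M-V/def2-TZVP, the barrier of the methoxy member moves by -4.7 kcal/mol, that of the difluoromethyl member by -5.0 kcal/mol: the gap (the difluoromethyl member's barrier less the methoxy member's) goes from +3.4 kcal/mol to +3.1 kcal/mol and so moves by 0.3 kcal/mol.

Taking the counted pairs of the class together, 86 pairs of 59 reactions, a single barrier moves by a median of 4.9 kcal/mol, the gap of a pair by a median of 0.1 kcal/mol, signs left aside; eight of ten gaps stay within 0.3 kcal/mol; 25 of the pairs have a gap that is called at M06-2X/def2-TZVP: at ωB97M-V/def2-TZVP the order is kept in 18 of these, turned round in none and too close to call in 7; this pair is one of those counted.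

For a further pair of this class, take the gap at M06-2X/def2-TZVP as the estimate of the gap at ωB97M-V/def2-TZVP, usually to within 0.3 kcal/mol; against a gap's 0.1 kcal/mol, a barrier's own median move is 4.9 kcal/mol: twice as much or more; these numbers leave aside how near either level comes to the truth.

For this pair the gap's move is 0.3 kcal/mol: within the 0.3 kcal/mol that covers eight cases of ten; the order of the two holds, with the methoxy member the lower at M06-2X/def2-TZVP as at ωB97M-V/def2-TZVP.

How often such an estimate holds was counted on some computed cases of the class; for further cases it may hold less often.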